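`C/[N:4]=[CH:5]/[CH:2]=[CH:8]\[O:6][C:3](=O)C1OCCO1>>C[N:4](/[CH:5]=[CH:2]\[CH:8]=[O:6])[C:3](=O)C1OCCO1`

`C[Si](C)(C)C[C:3](=O)[O:6]/[CH:8]=[CH:2]\[CH:5]=[N:4]\C>>C[Si](C)(C)C[C:3](=O)[N:4](C)/[CH:5]=[CH:2]\[CH:8]=[O:6]`

Read from left to right, both reactions drawn here are of one class: each is a 1,5-shift of an acyl group from oxygen to nitrogen.

What stays the same in the 1,3-dioxolan-2-yl member and the (trimethylsilyl)methyl member is the reacting chain. A methyl group sits on the imine nitrogen N4, N4 is double-bonded to C5, C5 is joined to C2, C2 is double-bonded to C8, and C8 carries O6, the oxygen of an enol ester whose carbonyl carbon is C3. In both reactions N4-C3 forms and O6-C3 breaks. N4-C5 drops to a single bond, C2-C8 drops to a single bond, C5-C2 rises to a double bond and C8-O6 rises to a double bond. The one group that differs stands directly on C3, the atom that gains one bond and loses another. In the 1,3-dioxolan-2-yl member this group is a saturated ring of five atoms, two of them oxygen, attached through the carbon between those two oxygens. In the (trimethylsilyl)methyl member it is a methylene carbon bearing a trimethylsilyl group. Each product is a tertiary amide: N4 carries the methyl group, the acyl carbon C3 and C5, and the chain through C5, C2 and C8 ends in an aldehyde with O6 as its oxygen. C3 keeps its carbonyl oxygen throughout.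

No structure is optimised anew for the other kind of energy: geometries and harmonic frequencies are those of B3LYP-D3(BJ)/def2-SVP; a barrier means, for both members, the height above the reactant at its lowest located minimum; the level and the medium stay the same throughout: B3LYP-D3(BJ)/def2-SVP, in the gas phase; at 1.0 kcal/mol or less a gap counts as too close to call; the free energies are for 298.15 K, each molecule taken as an ideal gas at 1 atm. The 1,3-dioxolan-2-yl member comes to a barrier of 7.4 kcal/mol in electronic energy, the (trimethylsilyl)methyl member to one of 13.7 kcal/mol; the 1,3-dioxolan-2-yl member's is the lower by 6.3 kcal/mol. In free energy the calculation gives 8.9 kcal/mol for the 1,3-dioxolan-2-yl member and 15.9 kcal/mol for the (trimethylsilyl)methyl member, a gap of 7.0 kcal/mol with the 1,3-dioxolan-2-yl member as the lower. From electronic energy to free energy the 1,3-dioxolan-2-yl member's barrier moves by +1.5 kcal/mol and the (trimethylsilyl)methyl member's by +2.2 kcal/mol: the gap (the (trimethylsilyl)methyl member's barrier less the 1,3-dioxolan-2-yl member's) goes from +6.3 kcal/mol to +7.0 kcal/mol and so moves by 0.7 kcal/mol. For the 171 pairs counted in this class, which 150 reactions make up, the sizes of the moves have these medians: 2.2 kcal/mol for a barrier, 0.4 kcal/mol for a gap; for eight of ten gaps the move is 1.0 kcal/mol or less; the order that is called in electronic energy, in 104 pairs, stands in free energy in 93, is turned round in none and is too close to call in 11; this pair is one of those counted. Where a further pair of the class comes in, the gap in electronic energy carries over to free energy as it is, within 1.0 kcal/mol in eight cases of ten; a single barrier is another matter: its median move, 2.2 kcal/mol, is at least twice the gap's, 0.4 kcal/mol; none of these numbers says how accurate the harmonic treatment is. Worked on this pair: a move of 0.7 kcal/mol, within the allowance of 1.0 kcal/mol; and the order stands: the lower barrier is the 1,3-dioxolan-2-yl member's in electronic energy and in free energy.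

How often such an estimate holds was counted on some computed cases of the class; for further cases it may hold less often.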